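What barrier does this step have in two kinds of calculation, how does it stand among its like, and what is to be allowed for on a next step of the same kind? As drawn in `C/[CH:4]=[N:5]\N.N[CH:9]=[O:1]>>C[CH:4]1[O:1][CH:9](N)[N:5]1N`, a methyl group and a hydrogen sit on C4, an amino group sits on N5, and an amino group and a hydrogen sit on C9, while O1 carries nothing beyond its bond to C9. The steps classed with this one are steps that start from two molecules, taken from a public data set and computed anew; they share one pattern of bonds with it: a carbon-nitrogen bond forms, a carbon-oxygen bond forms, a carbon-nitrogen double bond becomes a single bond and a carbon-oxygen double bond becomes a single bond. Of a structure only the changing bonds, and which of them have an atom in common, decide on membership; 9 non-hydrogen atoms is the largest member's size. The molecule on the left is the hydrazone of acetaldehyde, with C4 as the carbon and N5 as the nitrogen of its double bond. The other molecule is formamide, with C9 as its carbonyl carbon and O1 as its carbonyl oxygen. Between the two molecules, N5-C9 forms from the hydrazone nitrogen to the formamide carbon, and C4-O1 forms from the formamide oxygen to the hydrazone carbon. Within each molecule, C4-N5 drops to a single bond and C9-O1 drops to a single bond. New in the product is a four-membered ring that runs from C4 through O1, C9 and N5 back to C4. In this ring C4 bears the methyl group, C9 bears the amino group of formamide, N5 bears the amino group of the hydrazone, and O1 has C4 and C9 as its two neighbours. Counted from the separated molecules: electronic energies, gas phase, geometries from B3LYP-D3(BJ)/def2-SVP throughout. -4.3 kcal/mol: by so much this step's barrier moves from B3LYP/def2-SVP, 52.8 kcal/mol, to B3LYP-D3(BJ)/def2-SVP, 48.5 kcal/mol. The class's own record, 88 steps computed alike: a median move of -4.7 kcal/mol, eight of ten from -5.9 kcal/mol to -3.9 kcal/mol: this step lies inside that span. For a next step of this class computed alike, add the class's median to its barrier at B3LYP/def2-SVP and allow 1.2 kcal/mol either way for the barrier at B3LYP-D3(BJ)/def2-SVP: of the steps counted, eight of ten or more bear that out. This step's own barriers, 52.8 kcal/mol at B3LYP/def2-SVP and 48.5 kcal/mol at B3LYP-D3(BJ)/def2-SVP, differ by 4.3 kcal/mol; with the median added the sum reads 48.1 kcal/mol and misses by 0.4 kcal/mol: within the allowance. The 88 steps counted include this step.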